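Bonds to keep track of in `C[C:8]#[N+:10][N-:6][C:7]1=[C:4]([CH3:5])CCCC1>>C/[CH:8]=[N:10]/[N:6]=[C:7]1/CCCC[C:4]1=[CH2:5]`: H5-C8 has to be made and H5-C5 has to be broken.

As drawn, from left to right, this step is a [1,6] shift of hydrogen from a methyl group, cis to the dipole on the far carbon of the vinyl group, to the nitrile carbon of an N-vinyl nitrile imine, giving an azine.

This shift is one of two rival steps of this nitrile imine, and this calculation does not show it to beat the other, ring closure to a 4H-pyrazole.

Notes on the left side: this is the nitrile imine, and it carries formal charges. C8 and N10 are joined by a drawn triple bond, N10 bears the formal plus charge and N6 the formal minus charge. A methyl group sits on C8, and that group stays a spectator. The reactant's ring is a six-membered carbocycle with one double bond. That double bond is C4-C7, with N6 attached at C7 and the methyl carbon C5, which holds H5, attached at C4. Counting along the chain from C5 through C4, C7, N6 and N10 to C8 gives six atoms.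

Notes on the right side: this is the azine, and every atom in it is formally neutral. The former H5 sits on C8 here, and N10-C8 is drawn as a double bond, one bond short of the triple bond on the left. C7-N6 rises to a double bond. C4-C7 drops to a single bond. C5-C4 rises to a double bond, and C5 is now a methylene end outside the ring. The formal charges on N10 and N6 are gone.

Energies, geometries and harmonic frequencies alike come from B3LYP-D3(BJ)/def2-SVP, gas phase; throughout this class one molecule becomes another; the two reaction energies told here are taken between the reactant and the product, each at its lowest located minimum, as the product side's energy less the reactant side's; each species counts as an ideal gas at 1 atm, 298.15 K; what is called the entropy term is minus the temperature times the change of entropy: plus where entropy is lost, minus where it is gained.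

In electronic energy the reaction energy is -18.0 kcal/mol, in free energy -16.9 kcal/mol: this step's correction comes to +1.1 kcal/mol.

+1.0 kcal/mol is the entropy term by itself: with the count of molecules unchanged, translation carries over and rotation nearly so; the rest of the correction, +0.1 kcal/mol, is zero-point energy and thermal enthalpy.

Over 17,607 computed steps of every class in which one molecule becomes another (up to 26 non-hydrogen atoms), +0.1 kcal/mol is the median correction, and from -1.6 kcal/mol to +3.1 kcal/mol lie four in five; without a class to go by, the rule by the count of molecules gives the estimate: the electronic reaction energy itself, with a margin of 3.0 kcal/mol.

+1.4 kcal/mol is the median correction of 99 counted steps of this one class; four in five of them lie from +0.6 kcal/mol to +2.5 kcal/mol; this step's own correction lies inside that range.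

On a further step of the class the estimate of the reaction energy in free energy is its electronic reaction energy plus 1.4 kcal/mol, with a margin of 1.1 kcal/mol, that range's farthest reach from its median, which covers at least four in five of the counted steps; a margin here is on the correction alone, not on the reaction energy's own accuracy; the class's margin, 1.1 kcal/mol, is more than half of its median correction's 1.4 kcal/mol: the class's rule tells the sign of the correction rather than its size.

This step by the count of molecules: -18.0 kcal/mol unchanged, against -16.9 kcal/mol from the calculation, a gap of 1.1 kcal/mol, inside the count's margin of 3.0 kcal/mol.

The class's rule on this step: -18.0 kcal/mol plus 1.4 kcal/mol gives -16.6 kcal/mol, which lies 0.3 kcal/mol from the computed -16.9 kcal/mol, inside the class's margin of 1.1 kcal/mol; here the class's rule comes nearer. This step's electronic reaction energy is better taken from ωB97M-V/def2-TZVP, which on the same geometries gives -26.1 kcal/mol.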